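You ask: how high is the barrier of this step, and is it one single number?

Start with the drawing: `c1ccc([N-:2][N+:8]#[CH:4])cc1.Br[C:1]#[CH:9]>>Br[c:1]1[n:2](-c2ccccc2)[n:8][cH:4][cH:9]1`. A phenyl group sits on N2, N8 stands next to it, and C4 beyond N8 carries one hydrogen. In the alkyne, bromine sits on C1 and one hydrogen on C9. Two new bonds must form, C4-C9 and N2-C1. The product is a five-membered ring that bears the bromine and the phenyl group.

As drawn, from left to right, this step is a 1,3-dipolar cycloaddition of a nitrile imine to an alkyne.

Before any calculation, what could the structures alone suggest? The forecaster judged this dipole to be among the more reactive ones. The forecaster thought the phenyl group on N2 would stabilise the dipole and raise the barrier somewhat. The forecaster pictured bromine on C1 as a weak acceptor that would lower the empty orbital of the alkyne. The forecaster reasoned that the reaction energy should be negative, since two pi bonds would be traded for two sigma bonds and the unstable dipole would be consumed. It also expected the product to gain the stabilisation of a pyrazole ring conjugated with the phenyl group.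

So how high is the barrier? To fix our terms, what follows is electronic energy at ωB97M-V/def2-TZVP on geometries from B3LYP-D3(BJ)/def2-SVP in the gas phase, with each barrier counted from the separated molecules, wherever nothing else is named. For this step the calculation gives a barrier of 8.5 kcal/mol in electronic energy above the separated molecules at ωB97M-V/def2-TZVP//B3LYP-D3(BJ)/def2-SVP in the gas phase. The blind forecast of 11.0 kcal/mol for the barrier in electronic energy above the separated molecules at ωB97M-V/def2-TZVP//B3LYP-D3(BJ)/def2-SVP in the gas phase was 2.5 kcal/mol too high.

That is one number among several for the same saddle point, so let us change the kind of energy. Bringing in the zero-point term yields a barrier of 9.0 kcal/mol in electronic energy with zero-point energy above the separated molecules at ωB97M-V/def2-TZVP//B3LYP-D3(BJ)/def2-SVP in the gas phase.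

The enthalpy of activation is the heat content of the saddle point minus that of the separated molecules, with zero-point and thermal energy included. That quantity comes out as a barrier of 8.7 kcal/mol in enthalpy above the separated molecules at ωB97M-V/def2-TZVP//B3LYP-D3(BJ)/def2-SVP in the gas phase.

Free energy comes next, where the harmonic treatment yields a barrier of 19.4 kcal/mol in free energy (harmonic, 1 atm) above the separated molecules at ωB97M-V/def2-TZVP//B3LYP-D3(BJ)/def2-SVP in the gas phase. The treatment of the low modes then enters, with a barrier of 20.4 kcal/mol in free energy (low modes after Grimme, 1 atm) above the separated molecules at ωB97M-V/def2-TZVP//B3LYP-D3(BJ)/def2-SVP in the gas phase. Then comes the standard state, where the harmonic treatment brings a barrier of 17.5 kcal/mol in free energy (harmonic, 1 M) above the separated molecules at ωB97M-V/def2-TZVP//B3LYP-D3(BJ)/def2-SVP in the gas phase. The same change of standard state, with the low modes after Grimme, brings a barrier of 18.5 kcal/mol in free energy (low modes after Grimme, 1 M) above the separated molecules at ωB97M-V/def2-TZVP//B3LYP-D3(BJ)/def2-SVP in the gas phase.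

Now keep the geometries and change the method.

The barrier in electronic energy above the separated molecules in the gas phase, always with the saddle point and the minima on both sides as optimised at B3LYP-D3(BJ)/def2-SVP, comes to 4.9 kcal/mol at B3LYP-D3(BJ)/def2-SVP, 7.1 kcal/mol at M06-2X/6-31G(d), 10.1 kcal/mol at ωB97X-D/def2-TZVP and 8.5 kcal/mol at ωB97M-V/def2-TZVP. Measured against the level of the geometries, in electronic energy in the gas phase, the change from B3LYP-D3(BJ)/def2-SVP to M06-2X/6-31G(d)//B3LYP-D3(BJ)/def2-SVP raises the barrier, counted from the separated molecules, by 2.2 kcal/mol. In the same way, in electronic energy in the gas phase, the change from B3LYP-D3(BJ)/def2-SVP to ωB97X-D/def2-TZVP//B3LYP-D3(BJ)/def2-SVP raises the barrier, counted from the separated molecules, by 5.2 kcal/mol.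

Solvent models come last. Starting with acetonitrile, going from the gas phase to the SMD (solvation model based on density) continuum model of acetonitrile at B3LYP-D3(BJ)/def2-SVP, in electronic energy, moves the barrier, counted from the separated molecules, by 0.0 kcal/mol: the two values count as about the same. Turning to toluene, going from the gas phase to a conductor-like polarizable continuum model of toluene at B3LYP-D3(BJ)/def2-SVP, in electronic energy, moves the barrier, counted from the separated molecules, by 0.6 kcal/mol: the two values count as about the same. With the other model of toluene, going from the gas phase to the SMD (solvation model based on density) continuum model of toluene at B3LYP-D3(BJ)/def2-SVP, in electronic energy, moves the barrier, counted from the separated molecules, by 0.1 kcal/mol: the two values count as about the same.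

And where does the step lead? The path ends with a reaction energy of -109.1 kcal/mol in electronic energy between the minima at the two ends of the path at ωB97M-V/def2-TZVP//B3LYP-D3(BJ)/def2-SVP in the gas phase. The geometry level has a reaction energy of -105.2 kcal/mol in electronic energy between the minima at the two ends of the path at B3LYP-D3(BJ)/def2-SVP in the gas phase. The relaxed molecules give a reaction energy of -113.0 kcal/mol in electronic energy between the separate, relaxed molecules of the two sides at ωB97M-V/def2-TZVP//B3LYP-D3(BJ)/def2-SVP in the gas phase. The blind forecast of -76.0 kcal/mol for the reaction energy in electronic energy between the separate, relaxed molecules of the two sides at ωB97M-V/def2-TZVP//B3LYP-D3(BJ)/def2-SVP in the gas phase was 37.0 kcal/mol too high.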